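Four bonds are at stake in `CO[C:4]1=[N:5][C@@H:6](c2cccnc2)[CH2:2]1>>CO[C:4](/[N:5]=[CH:6]/c1cccnc1)=[CH2:2]`: C2-C6, C2-C4, N5-C6 and C4-N5. C2-C6 breaks, C2-C4 rises to a double bond, N5-C6 rises to a double bond, and C4-N5 drops to a single bond. As drawn, from left to right, this step is a four-electron ring opening of a 1-azetine. The reactant as drawn holds a four-membered ring. C4 carries the methoxy group, C6 carries the pyridine ring and one hydrogen, and C2 is a methylene carbon with no substituent. In the product, C2 is a terminal methylene group on C4, and N5 bridges C4 and C6, each of which keeps its group.

The open questions begin with geometry. How long is C2-C6 at the transition state? The optimised structures have a C2-C6 distance of 1.57 Å at the reactant end of the path and a C2-C6 distance of 2.16 Å at the transition state. Charges are IAO charges and bond orders are Wiberg bond orders in the IAO basis, at B3LYP-D3(BJ)/def2-SVP. How far has each bond travelled at this point? C2-C6 stands at 49% of its change in bond order at the transition state. The three other bonds show C2-C4 with a bond order of 1.25, N5-C6 with a bond order of 1.26 and C4-N5 with a bond order of 1.48. Where between reactant and product does this structure lie? This is a central transition state, and the path has a single stage.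

Which end of the breaking bond gathers electrons? The calculation places -0.29 e on C2 at the reactant end of the path and -0.39 e on C2 at the transition state. The other end of that bond shows 0.02 e on C6 at the reactant end of the path and 0.05 e on C6 at the transition state.

How high is the climb to this structure? Unless something else is named, an energy here is an electronic energy at ωB97M-V/def2-TZVP on geometries from B3LYP-D3(BJ)/def2-SVP in the gas phase, and a barrier is counted from the minimum at the reactant end of the path. The ring opening requires a barrier in electronic energy above the minimum at the reactant end of the path at ωB97M-V/def2-TZVP//B3LYP-D3(BJ)/def2-SVP in the gas phase that comes to 34.1 kcal/mol. Where does the step end? It closes with a reaction energy of 5.3 kcal/mol in electronic energy between the minima at the two ends of the path at ωB97M-V/def2-TZVP//B3LYP-D3(BJ)/def2-SVP in the gas phase.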